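Trimethylsilyl azide, a chain of three nitrogens hanging from silicon, meets propene, a terminal alkene with one methyl group: `C[Si](C)(C)[N:2]=[N+:6]=[N-:3].C[CH:4]=[CH2:1]>>C[Si](C)(C)[N:2]1[N:6]=[N:3][C@@H:4](C)[CH2:1]1`. As drawn, two bonds form, N2-C1 and N3-C4, and a ring of three nitrogens and two carbons closes. Partner A is `C[Si](C)(C)[N:2]=[N+:6]=[N-:3]`, which bears N2, N3 and N6, and partner B is `[CH2:1]=[CH:4]C`, which bears C1 and C4. For the azide and the alkene, where the path begins, the two partners lie side by side in one complex.

Reactant end of the path, transition state, product end: in that order, the labelled atoms' IAO charges, at B3LYP-D3(BJ)/def2-SVP, in e: N2 -0.52, -0.44, -0.37; N6 0.35, 0.19, -0.03; N3 -0.25, -0.20, -0.21; C1 -0.31, -0.25, -0.17; C4 -0.10, -0.13, -0.03.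

N6 is the middle nitrogen of the azide chain, drawn with a formal positive charge in the starting material and without one in the product ring, where it sits between N2 and N3. In the calculation, on the way to the transition state N6 has become more negative by 0.16 e: the largest such shift among the labelled atoms.

Again reactant end, transition state, product end of the path: the Wiberg orders (IAO basis, at B3LYP-D3(BJ)/def2-SVP) of the bonds that change: N2-C1 0.00, 0.37, 0.98; N3-C4 0.00, 0.38, 0.97; N2-N6 1.59, 1.45, 1.17; C1-C4 1.96, 1.53, 0.99; N6-N3 2.26, 2.06, 1.80.

The transition state has a single imaginary frequency of 432i cm-1; of the stretching of the two forming bonds in that mode N3-C4 makes up the largest share, 56%. N3 is the free end of the azide chain, and C4 is the alkene carbon that carries the methyl group.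

The azide chain is drawn open in the starting material and becomes three neighbouring members of the ring, while the alkene carbons C1 and C4 each take on a nitrogen neighbour. The computed price of reshaping each molecule comes out like this: to reach its shape at the transition state partner A needs 25.0 kcal/mol of electronic energy and partner B 7.9 kcal/mol at B3LYP-D3(BJ)/def2-SVP in the gas phase: the larger part of the distortion is partner A's. Against that cost the nitrogen ends and the alkene carbons show an electronic interaction energy of -15.1 kcal/mol between the two distorted partners at the transition state at B3LYP-D3(BJ)/def2-SVP in the gas phase.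

N6 joins neither of the new bonds, yet both nitrogen-nitrogen bonds of the chain end at it. The Wiberg orders of an atom's own changing bonds, summed at the reactant end of the path, then at the transition state, then at the product end: N6 (N2-N6 and N6-N3): 3.85, 3.51, 2.97, with a value at the transition state that is neither its lowest nor its highest by as much as 0.10.

For the closing of the ring from azide and alkene the calculation finds a 23.5 kcal/mol barrier in electronic energy above the separated molecules at ωB97M-V/def2-TZVP//B3LYP-D3(BJ)/def2-SVP in the gas phase.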